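`CC[C@H]1[O:3][C@H:4]2C[C@@H:8]12`

Bond bookkeeping to start. C8-H4 forms. C4-H4 breaks, and C4-C8 breaks as well. O3-C4 rises to a double bond in the drawing. The whole step, with labels, is `CC[C@H]1[O:3][C@H:4]2C[C@@H:8]12>>CC[C@H]1[O+:3]=[C-:4]C[CH2:8]1`.

Reading the reactant `CC[C@H]1[O:3][C@H:4]2C[C@@H:8]12`: C4 carries H4 and is bonded to O3, to C8 and to an unlabelled methylene carbon. That methylene, C4 and C8 make up a three-membered ring. O3, C4, C8 and the carbon that bears the ethyl group make up a four-membered ring, and the two rings share C4-C8. Once that shared bond is gone, what is left in the product `CC[C@H]1[O+:3]=[C-:4]C[CH2:8]1` is a single five-membered ring. In it C4 has no hydrogen and is drawn with a formal negative charge, next to O3 with a formal positive charge. The former H4 now sits on C8.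

At the saddle point the moving hydrogen and its two carbons, H4, C4 and C8, form a three-membered ring, while O3-C4 lies outside that ring.

Note to self on how the numbers were made: the saddle point and the minima on both sides were optimised at B3LYP-D3(BJ)/def2-SVP in the gas phase, and every other level named below is a single point on those structures.

Questions to keep open. How high is the barrier for this hydrogen shift with ring opening? What does each of the other levels give for it? What is the energy balance between the two ends of the path?

Convention for everything that comes now: energies are given in electronic energy at B3LYP-D3(BJ)/def2-SVP in the gas phase, unless something else is named, and a barrier is counted from the minimum at the reactant end of the path.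

For the barrier, keeping the structures of the saddle point and of the minima on both sides as B3LYP-D3(BJ)/def2-SVP gave them, the barrier in electronic energy above the minimum at the reactant end of the path in the gas phase is 59.4 kcal/mol at B3LYP-D3(BJ)/def2-SVP, 59.6 kcal/mol at M06-2X/def2-TZVP and 57.5 kcal/mol at ωB97M-V/def2-TZVP.

Now the reaction energies, in the same order of levels. The geometry's own level has a reaction energy in electronic energy between the minima at the two ends of the path at B3LYP-D3(BJ)/def2-SVP in the gas phase that comes to 5.4 kcal/mol. Next in line stands a reaction energy in electronic energy between the minima at the two ends of the path at M06-2X/def2-TZVP//B3LYP-D3(BJ)/def2-SVP in the gas phase that comes to 8.9 kcal/mol. The third entry is a reaction energy in electronic energy between the minima at the two ends of the path at ωB97M-V/def2-TZVP//B3LYP-D3(BJ)/def2-SVP in the gas phase that comes to 5.2 kcal/mol.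

Finally the shifts of the barrier against the geometry's own level. For this saddle point, going from B3LYP-D3(BJ)/def2-SVP to M06-2X/def2-TZVP//B3LYP-D3(BJ)/def2-SVP, in electronic energy in the gas phase, moves the barrier, counted from the minimum at the reactant end of the path, by 0.2 kcal/mol, which counts as about the same. For the remaining level, going from B3LYP-D3(BJ)/def2-SVP to ωB97M-V/def2-TZVP//B3LYP-D3(BJ)/def2-SVP, in electronic energy in the gas phase, lowers the barrier, counted from the minimum at the reactant end of the path, by 2.0 kcal/mol.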